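The forecaster's opening thought went to the two hydrogens in this drawing: `[BH3-:1][NH3+:5].COc1ccccc1[C:8](C(F)F)=[O:6]>>[BH2:1][NH2:5].COc1ccccc1[C@@H:8](C(F)F)[OH:6]`. The step drawn here, read from left to right, is a transfer of two hydrogens from an amine borane to a carbonyl group. Partner A is `[BH3-:1][NH3+:5]`, which bears B1, N5, H1 and H5, and partner B is `COc1ccccc1[C:8](=[O:6])C(F)F`, which bears O6 and C8.

The drawing can be read with care before anything is assumed. In partner A, B1 is joined to N5, H1 sits on B1 and H5 sits on N5. In partner B, C8 carries O6 through a double bond, and it also carries a difluoromethyl group and an ortho-methoxyphenyl ring. H5-O6 and H1-C8 form, H5-N5 and B1-H1 break, and C8-O6 drops to a single bond. Three things have to be known: how high the climb is, how long the moving bonds are at the saddle point, and which end of the path that saddle point stands nearer to.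

The forecaster reasoned that H1 would move to C8 while H5 would move to O6. It expected a cyclic passage with no charge-separated intermediate, so the barrier would be set mainly by how easily the carbonyl would accept hydride and how willing the nitrogen would be to give up its proton. The forecaster argued that the difluoromethyl group would pull electron density from C8 and make it a good hydride acceptor. The ortho-methoxyphenyl ring should push some density back and offset part of that effect. The forecaster expected a barrier somewhat below that of a plain dialkyl ketone. For the geometry, the forecaster reasoned that the hydride would move ahead and that the proton would trail. The forecaster pictured H5-N5 as mildly stretched at the saddle point. It thought that O6 would still stand at a long distance from H5, because the oxygen should begin to draw the proton only once the hydride had largely arrived. The forecaster concluded that the transition state would be early, because the proton transfer would have hardly progressed and the carbonyl carbon would not yet be tetrahedral.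

Is there a true saddle point to examine? The optimised structure carries a single imaginary frequency of 688i cm-1.

How high, then, is the climb? Energies are given in electronic energy at ωB97M-V/def2-TZVP//B3LYP-D3(BJ)/def2-SVP in the gas phase, unless something else is named, and a barrier is counted from the separated molecules. Two starting points are in play. The calculation yields an 11.9 kcal/mol barrier in electronic energy above the complex of the two partners at ωB97M-V/def2-TZVP//B3LYP-D3(BJ)/def2-SVP in the gas phase. Beside it stands a 0.9 kcal/mol barrier in electronic energy above the separated molecules at ωB97M-V/def2-TZVP//B3LYP-D3(BJ)/def2-SVP in the gas phase. The blind forecast of 24.0 kcal/mol for the barrier in electronic energy above the separated molecules at ωB97M-V/def2-TZVP//B3LYP-D3(BJ)/def2-SVP in the gas phase lies 23.1 kcal/mol over the calculated value.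

What does it cost to bend each partner into its saddle-point shape? The electronic distortion energy of partner A at B3LYP-D3(BJ)/def2-SVP in the gas phase, 18.2 kcal/mol, is larger than that of partner B, 14.2 kcal/mol. And what do the bent partners get back from each other? The calculation reports an electronic interaction energy of -37.2 kcal/mol between the two distorted partners at the transition state at B3LYP-D3(BJ)/def2-SVP in the gas phase. Across the whole step, the books close on a -27.5 kcal/mol reaction energy in electronic energy between the separate, relaxed molecules of the two sides at ωB97M-V/def2-TZVP//B3LYP-D3(BJ)/def2-SVP in the gas phase.

Which pair of frontier orbitals deserves attention? The gap from the HOMO of partner B to the LUMO of partner A at B3LYP-D3(BJ)/def2-SVP, 6.9 eV, is larger than the gap from the HOMO of partner A to the LUMO of partner B at B3LYP-D3(BJ)/def2-SVP, 5.4 eV.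

Now the lengths. What does the breaking bond to H5 measure? The path holds H5-N5 measuring 1.03 Å at the reactant end of the path and H5-N5 measuring 1.14 Å at the transition state. The forecast of 1.12 Å for H5-N5 is 0.02 Å shorter than the calculated value and counts as a hit. And the new bond to the same hydrogen? Optimised structures give H5-O6 measuring 0.97 Å at the product end of the path and H5-O6 measuring 1.39 Å at the transition state. The forecast of 1.55 Å for H5-O6 is 0.16 Å longer than the calculated value.

Lengths alone leave the position of the saddle point open, and a second measure is needed. Bond orders are Wiberg bond orders in the IAO basis and charges are IAO charges, at B3LYP-D3(BJ)/def2-SVP. Does charge cross between the partners? Partner A has given up 0.28 e of charge at the transition state, and partner B has taken up 0.28 e of charge at the transition state. At the atoms, the oxygen holds -0.41 e on O6 at the reactant end of the path and -0.54 e on O6 at the transition state. The boron holds -0.34 e on B1 at the reactant end of the path and -0.16 e on B1 at the transition state.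

Two other bonds need checking at the saddle point: the calculation has a bond order of 1.38 for C8-O6 and a bond order of 0.91 for B1-N5. How far has each of the four moving bonds come? H5-N5 has covered 28% of the way to its product bond order, and H5-O6 has covered 29% of the way to its product bond order. B1-H1 has covered 46% of the way to its product bond order, and H1-C8 has covered 43% of the way to its product bond order. On average the four forming and breaking bonds stand at 36% of their change in bond order. The blind forecast that the transition state would be early holds: the transition state is early.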